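Which number is "the barrier" when one saddle point can be quoted in several ways?

Start with the bonds in `C1CC12[CH:2]=[CH:9][CH:3]=[CH:1]2.C[C:7](c1ccco1)=[S:8]>>C[C@:7]1(c2ccco2)[C@@H:2]2C3(CC3)[C@@H:1]([CH:3]=[CH:9]2)[S:8]1`: C2-C7 and C1-S8 form. C7-S8, C2-C9 and C3-C1 drop to single bonds, and C9-C3 rises to a double bond. The three-membered ring on the carbon between C1 and C2 stays as drawn, and so does the furan ring on C7. As drawn, from left to right, this step is a hetero-Diels-Alder reaction of a diene with a thiocarbonyl compound. At the transition state the reacting atoms form a ring of six atoms, and the shape is endo.

How high is that saddle point? What becomes of the number when the kind of energy changes, and what becomes of it when the count starts somewhere else?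

We need a fixed convention before any figure. The level is ωB97M-V/def2-TZVP//B3LYP-D3(BJ)/def2-SVP in the gas phase, the energies are given in electronic energy and a barrier is counted from the separated molecules, unless something else is named. In the calculation, the saddle point has a barrier that comes to 11.0 kcal/mol in electronic energy above the separated molecules at ωB97M-V/def2-TZVP//B3LYP-D3(BJ)/def2-SVP in the gas phase.

Now walk through the kinds of energy, one rung at a time. Zero-point energy enters next, and the calculation arrives at a barrier that comes to 12.1 kcal/mol in electronic energy with zero-point energy above the separated molecules at ωB97M-V/def2-TZVP//B3LYP-D3(BJ)/def2-SVP in the gas phase. Enthalpy is the next kind, with a barrier that comes to 11.6 kcal/mol in enthalpy above the separated molecules at ωB97M-V/def2-TZVP//B3LYP-D3(BJ)/def2-SVP in the gas phase. Free energy comes then, and the saddle point carries a barrier that comes to 25.4 kcal/mol in free energy (harmonic, 1 atm) above the separated molecules at ωB97M-V/def2-TZVP//B3LYP-D3(BJ)/def2-SVP in the gas phase. The low modes can be treated after Grimme, which gives a barrier that comes to 26.0 kcal/mol in free energy (low modes after Grimme, 1 atm) above the separated molecules at ωB97M-V/def2-TZVP//B3LYP-D3(BJ)/def2-SVP in the gas phase.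

One more setting remains, the standard state. A standard state is the reference concentration of dissolved molecules to which a free energy is tied. With harmonic modes, the molar reference gives a barrier that comes to 23.5 kcal/mol in free energy (harmonic, 1 M) above the separated molecules at ωB97M-V/def2-TZVP//B3LYP-D3(BJ)/def2-SVP in the gas phase. The Grimme treatment of the low modes, on that same reference, yields a barrier that comes to 24.1 kcal/mol in free energy (low modes after Grimme, 1 M) above the separated molecules at ωB97M-V/def2-TZVP//B3LYP-D3(BJ)/def2-SVP in the gas phase.

Now the starting point. So far every count began at the separated molecules. From the complex, the calculation has a barrier that comes to 17.0 kcal/mol in electronic energy above the complex of the two partners at ωB97M-V/def2-TZVP//B3LYP-D3(BJ)/def2-SVP in the gas phase. In free energy on the molar reference, the same zero carries a barrier that comes to 20.3 kcal/mol in free energy (harmonic, 1 M) above the complex of the two partners at ωB97M-V/def2-TZVP//B3LYP-D3(BJ)/def2-SVP in the gas phase.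

Where does the step lead? The path shows a -8.1 kcal/mol reaction energy in electronic energy between the minima at the two ends of the path at B3LYP-D3(BJ)/def2-SVP in the gas phase. The step shows a -16.0 kcal/mol reaction energy in electronic energy between the minima at the two ends of the path at ωB97M-V/def2-TZVP//B3LYP-D3(BJ)/def2-SVP in the gas phase.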